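What happens when this hydroxylamine meets formamide, and what barrier does the step have?

Start with the groups on the reacting atoms, and keep the drawing in view: `C[N:7](O)[CH:9](C)C.N[CH:1]=[O:3]>>C[N:7](O)[C@@H:1](N)[O:3][CH:9](C)C`. Its class: steps of two public data sets, computed anew, in which bonds between the same elements form, break and change their order in the same pattern.

The left-hand molecule is a hydroxylamine, `C[CH:9](C)[N:7](C)O`. Its nitrogen, N7, carries three groups: a methyl group, a hydroxyl group and an isopropyl group. The isopropyl group is attached through C9, the carbon that bears one hydrogen and two methyl groups. The right-hand molecule is formamide, `N[CH:1]=[O:3]`. Its carbon, C1, carries one hydrogen and an amino group, and it is doubly bonded to the oxygen O3. So four atoms react: N7 and C9 from one molecule, C1 and O3 from the other. As drawn, the methyl and hydroxyl groups on N7 keep their bonds, and so do the amino group and the hydrogen on C1.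

Now read across the arrow. The bond N7-C1 forms, joining the nitrogen of the hydroxylamine to the carbonyl carbon of formamide. C9-N7 breaks, so the isopropyl group leaves N7. C9-O3 forms, and that group is now attached to the oxygen. C1-O3 drops to a single bond. At the saddle point the reacting atoms form a ring of four atoms: N7, C1, O3 and C9. In the product, `C[CH:9](C)[O:3][C@H:1](N)[N:7](C)O`, C1 is a saturated carbon that bears N7 and O3 beside its hydrogen and amino group, O3 bears the isopropyl group, and N7 bears C1 beside its methyl and hydroxyl groups.

The geometries come from B3LYP-D3(BJ)/def2-SVP; the barriers, electronic energies in the gas phase, count from the separated molecules. Between B3LYP/def2-SVP and B3LYP-D3(BJ)/def2-SVP this step's barrier moves by -6.8 kcal/mol: from 64.4 kcal/mol to 57.6 kcal/mol. The 121 steps of its class computed alike show -5.4 kcal/mol in the median for that change, eight of ten between -7.3 kcal/mol and -4.1 kcal/mol: this step lies inside that span. For a next step of this class computed alike: add the class's median to the barrier at B3LYP/def2-SVP and allow for 1.9 kcal/mol: in eight of ten or more of these steps the sum lay that near the barrier at B3LYP-D3(BJ)/def2-SVP. On this step itself 64.4 kcal/mol with the median added gives 59.0 kcal/mol, 1.4 kcal/mol from the 57.6 kcal/mol at B3LYP-D3(BJ)/def2-SVP: within that allowance; taken as it is, the barrier at B3LYP/def2-SVP misses that at B3LYP-D3(BJ)/def2-SVP by 6.8 kcal/mol; this step is one of the 121 steps counted.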